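Start with the groups on the reacting atoms in `C/[N+:6]([CH2-:2])=[CH:5]/C.C1CC1[C:7]#[CH:3]>>C[N:6]1[CH2:2][CH:3]=[C:7](C2CC2)[C@@H:5]1C`. In the ylide, N6 carries a methyl group and the formal positive charge. C2 is a bare methylene end with the formal negative charge, and C5 carries one hydrogen and a methyl group. In the alkyne, C3 is the terminal carbon with its hydrogen, and C7 carries the cyclopropyl group.

As drawn, from left to right, this step is a 1,3-dipolar cycloaddition of an azomethine ylide to an alkyne.

Two bonds form, C5-C7 and C2-C3. C5-N6 drops to a single bond and C7-C3 drops to a double bond, and the product is a five-membered ring that contains N6.

How hard should this be? The forecaster reasoned that a lone cyclopropyl group offered no strong acceptor pull to ease the barrier. It thought the ylide was a high-energy species and expected the distortion on the way to the transition state to cost little. The forecaster reasoned that an already destabilized ylide and an alkyne would each give up a pi bond for a new sigma bond.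

Now for a number, and first the ground rules: unless something else is named, an energy here is an electronic energy at ωB97M-V/def2-TZVP on geometries from B3LYP-D3(BJ)/def2-SVP in the gas phase, and a barrier is counted from the separated molecules. The calculation arrives at a barrier in electronic energy above the separated molecules at ωB97M-V/def2-TZVP//B3LYP-D3(BJ)/def2-SVP in the gas phase that comes to 2.9 kcal/mol. The blind forecast of 13.0 kcal/mol for the barrier in electronic energy above the separated molecules at ωB97M-V/def2-TZVP//B3LYP-D3(BJ)/def2-SVP in the gas phase was 10.1 kcal/mol too high.

That is one saddle point, and a chemist can quote it in several kinds of energy. Zero-point energy comes first, giving a barrier in electronic energy with zero-point energy above the separated molecules at ωB97M-V/def2-TZVP//B3LYP-D3(BJ)/def2-SVP in the gas phase that comes to 4.5 kcal/mol. The enthalpy of activation is the heat content of the saddle point minus that of the separated molecules, with zero-point and thermal motion counted in. On that scale the step needs a barrier in enthalpy above the separated molecules at ωB97M-V/def2-TZVP//B3LYP-D3(BJ)/def2-SVP in the gas phase that comes to 3.9 kcal/mol.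

Free energy is the next stop, with a barrier in free energy (harmonic, 1 atm) above the separated molecules at ωB97M-V/def2-TZVP//B3LYP-D3(BJ)/def2-SVP in the gas phase that comes to 16.8 kcal/mol. Going from electronic energy to free energy (harmonic, 1 atm) at B3LYP-D3(BJ)/def2-SVP in the gas phase raises the barrier, counted from the separated molecules, by 13.9 kcal/mol. Handling the soft vibrations another way brings a barrier in free energy (low modes after Grimme, 1 atm) above the separated molecules at ωB97M-V/def2-TZVP//B3LYP-D3(BJ)/def2-SVP in the gas phase that comes to 17.4 kcal/mol. The choice of standard state is the last one to look at, and the harmonic treatment then has a barrier in free energy (harmonic, 1 M) above the separated molecules at ωB97M-V/def2-TZVP//B3LYP-D3(BJ)/def2-SVP in the gas phase that comes to 14.9 kcal/mol. The other treatment of the soft vibrations then has a barrier in free energy (low modes after Grimme, 1 M) above the separated molecules at ωB97M-V/def2-TZVP//B3LYP-D3(BJ)/def2-SVP in the gas phase that comes to 15.5 kcal/mol.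

Where does the step lead? The path ends with a reaction energy in electronic energy between the minima at the two ends of the path at ωB97M-V/def2-TZVP//B3LYP-D3(BJ)/def2-SVP in the gas phase that comes to -80.4 kcal/mol. The geometry method gives a reaction energy in electronic energy between the minima at the two ends of the path at B3LYP-D3(BJ)/def2-SVP in the gas phase that comes to -77.6 kcal/mol. The separate molecules give a reaction energy in electronic energy between the separate, relaxed molecules of the two sides at ωB97M-V/def2-TZVP//B3LYP-D3(BJ)/def2-SVP in the gas phase that comes to -84.8 kcal/mol. The blind forecast of -65.0 kcal/mol for the reaction energy in electronic energy between the separate, relaxed molecules of the two sides at ωB97M-V/def2-TZVP//B3LYP-D3(BJ)/def2-SVP in the gas phase was 19.8 kcal/mol too high.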